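`COC(=O)C[C:2]#[N+:5][S-:8].C/[CH:7]=[CH:6]\C=O`

Two bonds have to be made, C2-C7 and S8-C6, in `COC(=O)C[C:2]#[N+:5][S-:8].C/[CH:7]=[CH:6]\C=O>>COC(=O)C[C:2]1=[N:5][S:8][C@@H:6](C=O)[C@H:7]1C`. Take nothing on trust and read the structures atom by atom. On the left, N5 stands between C2 and S8. C2 carries a triple bond to N5, N5 carries a formal positive charge, and S8, at the end of the chain, carries a formal negative charge. C2 also bears a methylene group, and that methylene group bears the methyl ester group. In the partner, C7 bears the methyl group and C6 bears the aldehyde group, and these two substituents are drawn cis across the double bond.

Two further bonds are touched. C7-C6 drops to a single bond. C2-N5 is drawn triple on the left and double on the right. On the right, C2 is bonded to N5 and C7, and S8 is bonded to N5 and C6. C6 keeps the aldehyde group and C7 keeps the methyl group. The molecule on the right holds a five-membered ring.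

As drawn, from left to right, this step is a 1,3-dipolar cycloaddition of a nitrile sulfide to an alkene.

The drawings settle which atoms end up bonded; the height of the path and the place of its saddle point remain open. Any claim on those needs a number, and any number needs a convention. Barriers are counted from the complex of the two partners; unless something else is named they are given in electronic energy, in the gas phase, at B3LYP-D3(BJ)/def2-SVP. By bond order is meant the Wiberg bond order in the IAO basis, by charge the IAO charge.

Start with C2 and C7, and with S8 and C6. What separates each pair? At 1% of the stretch of the path in which the bonds change the electronic energy at B3LYP-D3(BJ)/def2-SVP in the gas phase is 7.2 kcal/mol above the complex of the two partners, with C2-C7 at 2.64 Å (bond order 0.06), S8-C6 at 3.08 Å (0.05).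

A sceptic wants the saddle point located on the path itself. Where does the transition state lie? The transition state lies at 32% of the stretch of the path in which the bonds change. Judged by how far the bond changes have come, the transition state is early. And how high does it stand? The calculation gives a barrier in electronic energy above the complex of the two partners at B3LYP-D3(BJ)/def2-SVP in the gas phase that comes to 11.4 kcal/mol. Right beside it stands a barrier in electronic energy above the complex of the two partners at ωB97M-V/def2-TZVP//B3LYP-D3(BJ)/def2-SVP in the gas phase that comes to 14.8 kcal/mol.

Now C2-C7 and S8-C6 again. Do they change together or one after the other? Along the path the bonds change in one stage. C2-C7 reaches half of its change at 43% of the stretch of the path in which the bonds change, and S8-C6 reaches half of its change at 55% of that stretch.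

Then look once more at C2 and C7, and at S8 and C6. What lengths and bond orders do they reach at the close of the stretch? At 99% of the stretch of the path in which the bonds change the electronic energy at B3LYP-D3(BJ)/def2-SVP in the gas phase is 23.5 kcal/mol below the complex of the two partners, with C2-C7 at 1.55 Å (bond order 0.96), S8-C6 at 2.05 Å (0.84).

The point at 99% of that stretch is not the path's end: its energy stands 8.5 kcal/mol above the minimum at the product end of the path. The step has a reaction energy in electronic energy between the minima at the two ends of the path at B3LYP-D3(BJ)/def2-SVP in the gas phase that comes to -32.0 kcal/mol. With the geometries unchanged, a better level, ωB97M-V/def2-TZVP, gives this step a reaction energy of -42.6 kcal/mol.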